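`C[CH2:3][OH:4].N[C:1]#[N:7]`

What has to happen between these two molecules? Four bonds to hydrogen are at stake. C3-H3 breaks and O4-H4 breaks on the alcohol `C[CH2:3][OH:4]`, while C1-H3 forms and N7-H4 forms on the nitrile `[N:7]#[C:1]N`. With both hydrogens gone, C3-O4 rises to a double bond, and the triple bond C1-N7 drops to a double bond. The whole change, with labels, is `C[CH2:3][OH:4].N[C:1]#[N:7]>>C[CH:3]=[O:4].N/[CH:1]=[N:7]/[H]`, and it leaves `CC=O` beside `[H]/N=C/N`.

How are the reacting atoms arranged at the top of the climb? At the saddle point C1, H3, C3, O4, H4 and N7 form a ring of six atoms. That saddle point and the minima on both sides of it were optimised at B3LYP-D3(BJ)/def2-SVP in the gas phase; every other level named below is a single point on those geometries.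

A sceptic now wants to know two things. How high is the barrier, and how much does the answer depend on the level that is asked? Before any energy can be read, its meaning has to be fixed: unless something else is named, an energy here is an electronic energy at B3LYP-D3(BJ)/def2-SVP in the gas phase, and a barrier is counted from the separated molecules.

The shifts come ahead of the heights. What does leaving out the dispersion correction do, with the basis set kept? The calculation gives a plain answer: in electronic energy in the gas phase, the change from B3LYP-D3(BJ)/def2-SVP to B3LYP/def2-SVP//B3LYP-D3(BJ)/def2-SVP raises the barrier, counted from the separated molecules, by 3.5 kcal/mol. What happens on going to the next level in the row? Here, in electronic energy in the gas phase, the change from B3LYP-D3(BJ)/def2-SVP to M06-2X/def2-TZVP//B3LYP-D3(BJ)/def2-SVP raises the barrier, counted from the separated molecules, by 11.9 kcal/mol. And for the remaining level? According to the calculation, in electronic energy in the gas phase, the change from B3LYP-D3(BJ)/def2-SVP to ωB97M-V/def2-TZVP//B3LYP-D3(BJ)/def2-SVP raises the barrier, counted from the separated molecules, by 11.6 kcal/mol.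

What, then, is the other side of the ledger, the energy of the products against the starting molecules? At the geometry's own level the calculation gives a -9.1 kcal/mol reaction energy in electronic energy between the separate, relaxed molecules of the two sides at B3LYP-D3(BJ)/def2-SVP in the gas phase. Next in the row the calculation yields a -9.0 kcal/mol reaction energy in electronic energy between the separate, relaxed molecules of the two sides at B3LYP/def2-SVP//B3LYP-D3(BJ)/def2-SVP in the gas phase. The third level returns a -3.7 kcal/mol reaction energy in electronic energy between the separate, relaxed molecules of the two sides at M06-2X/def2-TZVP//B3LYP-D3(BJ)/def2-SVP in the gas phase, and the fourth returns a -6.4 kcal/mol reaction energy in electronic energy between the separate, relaxed molecules of the two sides at ωB97M-V/def2-TZVP//B3LYP-D3(BJ)/def2-SVP in the gas phase.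

Which heights stand behind those shifts? In the same order of levels, the calculation finds that with the saddle point and the minima on both sides kept as optimised at B3LYP-D3(BJ)/def2-SVP, the barrier in electronic energy above the separated molecules in the gas phase comes to 22.5 kcal/mol at B3LYP-D3(BJ)/def2-SVP, 26.0 kcal/mol at B3LYP/def2-SVP, 34.4 kcal/mol at M06-2X/def2-TZVP and 34.1 kcal/mol at ωB97M-V/def2-TZVP.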